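`C[Si](C)(C)O[CH2:6][CH2:3][O:9][C:7](C)=[O:2]>>C[C:7]([OH:2])=[O:9].C[Si](C)(C)O[CH:6]=[CH2:3]`

`C[C:7](=[O:2])[O:9][CH2:3][CH2:6]c1ncco1>>C[C:7]([OH:2])=[O:9].c1coc([CH:6]=[CH2:3])n1`

The two reactions drawn here belong to one class: read from left to right, each is an ester pyrolysis (syn elimination of an acid from a carboxylic or carbonic ester).

What stays the same in both: an acetate ester with a two-carbon chain on its ester oxygen, O9 bonded to C3, C3 bonded to C6, and H6 on C6. In the acetyl part, C7 carries a methyl group, the carbonyl oxygen O2 and the ester oxygen O9. The bond changes are identical in the trimethylsiloxy member and the oxazol-2-yl member: H6-O2 forms, H6-C6 breaks and C3-O9 breaks. C6-C3 rises to a double bond, O9-C7 rises to a double bond, and C7-O2 drops to a single bond. At the transition state, the reacting atoms H6, O2, C7, O9, C3 and C6 form a ring of six atoms.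

The one change is the group on C6, which stands directly on this reacting ring. In the trimethylsiloxy member, it is a silicon carrying three methyl groups, joined to C6 through an oxygen. In the oxazol-2-yl member, it is a five-membered ring with one nitrogen and one oxygen, joined to C6 through the ring carbon between those two atoms. Both members give acetic acid. The other product is a trimethylsilyl vinyl ether from the trimethylsiloxy member and a vinyl oxazole from the oxazol-2-yl member, each with its vinyl group built from C6 and C3.

The zero of both barriers is the reactant at its lowest located minimum; every barrier below is an electronic energy at B3LYP-D3(BJ)/def2-SVP; gaps of 1.0 kcal/mol or less are left uncalled; the geometries come from the gas phase for both media.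

In the gas phase one finds a barrier of 50.4 kcal/mol for the trimethylsiloxy member and of 42.9 kcal/mol for the oxazol-2-yl member: the oxazol-2-yl member has the lower one, by 7.5 kcal/mol.

In a conductor-like polarizable continuum model of toluene the calculation gives 49.9 kcal/mol for the trimethylsiloxy member and 43.2 kcal/mol for the oxazol-2-yl member: the two lie 6.7 kcal/mol apart, and the oxazol-2-yl member has the lower barrier.

The barriers move by -0.5 kcal/mol for the trimethylsiloxy member and by +0.3 kcal/mol for the oxazol-2-yl member between the gas phase and the conductor-like model of toluene; taken as the oxazol-2-yl member's barrier less the trimethylsiloxy member's, the gap is -7.5 kcal/mol in the gas phase and -6.7 kcal/mol in the conductor-like model of toluene, a move of 0.8 kcal/mol.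

For the 157 pairs counted in this class, which 169 reactions make up, the median size of a barrier's move is 0.4 kcal/mol, that of a gap's move 0.4 kcal/mol; 0.8 kcal/mol or less holds for eight of ten gaps; counted over the 105 pairs whose gap is called in the gas phase: the same order in the conductor-like model of toluene in 100, the other order in none, too close to call in 5; the count holds this pair too.

For a further pair of this class, the estimate of the gap in the conductor-like model of toluene is the gap in the gas phase, to within 0.8 kcal/mol in eight cases of ten; a single barrier moves no further here than a gap: 0.4 kcal/mol in the median against 0.4 kcal/mol; what is counted is how the change of medium carries through a pair, not the error of the continuum model.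

With 0.8 kcal/mol, the move of this pair's gap lies within the 0.8 kcal/mol that eight of ten keep; the order of the two holds, with the oxazol-2-yl member the lower in the gas phase as in the conductor-like model of toluene.

How often such an estimate holds was counted on some computed cases of the class; for further cases it may hold less often.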